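A: Start from the drawing, `C[CH:9]1[C:6](=O)[NH:5][CH:7]1C`. It is a ring of four atoms: N5, C6, C9 and C7. C6 carries the carbonyl oxygen and sits between N5 and C9. N5 bears a hydrogen. C7 and C9 each bear a methyl group and a hydrogen.

B: And the products?

A: `[H]/[N:5]=[CH:7]/C` and `C[CH:9]=[C:6]=O`. N5 and C7 leave in one fragment, C9 and C6 in the other, and the carbonyl oxygen stays on C6.

B: Then which bonds of the drawing have to change?

A: C7-C9 breaks and N5-C6 breaks. These two lie opposite each other in the drawn ring. The remaining two stay: C7-N5 rises to a double bond, and C9-C6 rises to a double bond, so C6 ends up doubly bonded on both sides.

B: What does the saddle point look like?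

A: There the reacting atoms form a ring of four atoms. The saddle point and the minima on both sides of it were optimised at B3LYP-D3(BJ)/def2-SVP; the other levels are single points on those geometries.

B: Two questions, then. How high is the barrier for taking the ring apart? And how far does that number depend on the level named beside it? Fix the convention before you quote anything.

A: The convention: unless something else is named, an energy here is an electronic energy at B3LYP-D3(BJ)/def2-SVP in the gas phase, and a barrier is counted from the minimum at the reactant end of the path.

B: Good. The geometry's own level, please.

A: For the opening of the ring the calculation finds a barrier in electronic energy above the minimum at the reactant end of the path at B3LYP-D3(BJ)/def2-SVP in the gas phase that comes to 69.4 kcal/mol. The two fragments come with a 34.8 kcal/mol reaction energy in electronic energy between the minima at the two ends of the path at B3LYP-D3(BJ)/def2-SVP in the gas phase.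

B: Next level by name.

A: The single points there yield a barrier in electronic energy above the minimum at the reactant end of the path at M06-2X/def2-TZVP//B3LYP-D3(BJ)/def2-SVP in the gas phase that comes to 70.3 kcal/mol. As for the shift, going from B3LYP-D3(BJ)/def2-SVP to M06-2X/def2-TZVP//B3LYP-D3(BJ)/def2-SVP, in electronic energy in the gas phase, moves the barrier, counted from the minimum at the reactant end of the path, by 0.9 kcal/mol, which counts as about the same.

B: And its reaction energy?

A: This level has a 32.9 kcal/mol reaction energy in electronic energy between the minima at the two ends of the path at M06-2X/def2-TZVP//B3LYP-D3(BJ)/def2-SVP in the gas phase.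

B: The remaining level?

A: Its energies amount to a barrier in electronic energy above the minimum at the reactant end of the path at ωB97M-V/def2-TZVP//B3LYP-D3(BJ)/def2-SVP in the gas phase that comes to 72.3 kcal/mol, beside a 34.0 kcal/mol reaction energy in electronic energy between the minima at the two ends of the path at ωB97M-V/def2-TZVP//B3LYP-D3(BJ)/def2-SVP in the gas phase.

B: And the shift against the geometry's own level?

A: Here going from B3LYP-D3(BJ)/def2-SVP to ωB97M-V/def2-TZVP//B3LYP-D3(BJ)/def2-SVP, in electronic energy in the gas phase, raises the barrier, counted from the minimum at the reactant end of the path, by 2.9 kcal/mol.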